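Step to study: `CC(C)(C)O[C@@:8](Oc1ccccc1)([N@H+:3](CCCCc1ccc(OC(F)(F)F)cc1)[C@@H]1COc2nc([N+](=O)[O-])cn2C1)[O-:11].c1c[nH:4][c:2](cc1)=[O:1]>>c1ccccc1O[C@:8](OC(C)(C)C)([N:3]([C@@H]1COc2n(C1)cc(n2)[N+](=O)[O-])CCCCc1ccc(OC(F)(F)F)cc1)[OH:11].c1[c:2]([OH:1])[n:4]ccc1`.

The forecaster reasoned that an adduct with a positive nitrogen and a negative oxygen on the same carbon should be very high in energy. It reasoned that neutralising this adduct should release a great deal of energy, even after the small cost of tautomerising the pyridone.

What the drawing gives me directly: N3 carries H3 and a formal positive charge, and it is bonded to C8. C8 bears O11 with a formal negative charge, plus a tert-butoxy and a phenoxy group. N3 also carries a four-carbon chain that ends in a benzene ring with a trifluoromethoxy group, and a carbon of a fused bicyclic ring with a nitro group. The pyridone has H4 on its ring nitrogen N4 and its carbonyl oxygen O1 on C2. In the products the former H4 is on O11 and the former H3 is on O1. O11-H4 and H3-O1 form; N3-H3 and N4-H4 break.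

Back to the forecaster's reasoning. The forecaster argued that the two oxygen groups on C8 should pull electron density away and make N3 a weak base. It inferred that the proton on N3 should be acidic. The oxyanion was thought to remain a strong base. The forecaster assumed that O11 would be held tightly against H4, and that H3 would be bound to O1 in a similar manner. It expected the heavy atoms to need only slight reorganisation because they should be prearranged. The forecaster concluded that these points should fix one committed figure for the barrier.

For the two protons, the forecaster expected O11 to pull H4 first because the demand for charge should be greatest there. It expected H3 to respond afterwards, as negative charge should grow on the pyridone. The forecaster pictured N4-H4 clearly stretched beyond its normal length. It pictured H3 closer to N3 than to O1, and it expected a short contact with O1 all the same.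

In kind, the step is a proton relay through 2-pyridone that turns a zwitterionic tetrahedral adduct into the neutral form.

Both geometries and energies were taken from the neural network potential OrbMol v2.

The scale is gas-phase free energy (298 K, 1 atm, Grimme's treatment of low modes), from the minimum at the start of the path, if nothing else is said; in that minimum the molecules form one complex.

The climb comes out as a barrier of 3.2 kcal/mol. A single starting conformer lies behind the barrier.

The blind forecast of 3.0 kcal/mol for the barrier turned out 0.2 kcal/mol too low.

Next comes a -4.6 kcal/mol reaction energy, between the path's two minima, where the products stay together as one complex.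

Now the bonds, one by one.

The bond orders are of Wiberg's kind, computed with GFN2-xTB.

The heavy-atom frame carries a bond order of 1.18 for C8-O11 in the transition structure, a bond order of 0.83 for N3-C8 and a bond order of 1.30 for O1-C2.

H4 sits on N4, with N4-H4 of length 1.04 Å in the path's first minimum.

Then comes a bond order of 0.59 for N4-H4 at the saddle point, beside N4-H4 of length 1.16 Å in the transition state.

The guess of 1.22 Å for N4-H4 ended up 0.06 Å too long.

O11 receives H4, with O11-H4 of length 1.35 Å at the transition state and a bond order of 0.29 for O11-H4.

The hydroxyl group on C8 in the product has O11-H4 at 0.99 Å at the end of the path.

Now H3, which N3 holds with N3-H3 of length 1.04 Å at the reactant end.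

Next stands a bond order of 0.35 for N3-H3 in the transition state, beside N3-H3 measuring 1.35 Å at the saddle point.

In the product, O1 bears the former H3, with an H3-O1 length of 0.99 Å at the path's product end.

The contact with O1 has a bond order of 0.51 for H3-O1 at the saddle point, beside H3-O1 of length 1.17 Å in the transition state. The guess that H4 would move first, with H3 still closer to N3, did not hold: at the saddle point H3 is further along and already closer to O1.

The forecast of 1.45 Å for H3-O1 came out 0.28 Å too long. The potential approximates ωB97M-V in def2-TZVPD. A correction fitted to DFT on related steps lowered the energy of the saddle point by three tenths of a kcal/mol.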